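Which groups sit on or next to the reacting atoms in `C[N:8]=[N+:6]=[N-:3].COC(=O)[C:5](CO)=[CH2:1]>>COC(=O)[C@:5]1(CO)[N:3]=[N:6][N:8](C)[CH2:1]1`? Two molecules stand on the left. In `C[N:8]=[N+:6]=[N-:3]`, methyl azide, a methyl group sits on N8, and the chain runs on from N8 through N6 to the end atom N3; N6 carries the formal positive charge and N3 the formal negative one. In `[CH2:1]=[C:5](CO)C(=O)OC` a carbon-carbon double bond joins C1 to C5. C1 is a methylene end with two hydrogens. C5 carries two groups: a hydroxymethyl group and a methyl ester group, whose carbonyl carbon is bonded directly to C5.

As drawn, from left to right, this step is a 1,3-dipolar cycloaddition of an azide to an alkene.

Which atoms meet? The product `COC(=O)[C@@:5]1(CO)[CH2:1][N:8](C)[N:6]=[N:3]1` answers from its connections: N8 is bonded to C1, and N3 is bonded to C5. So the end of the azide with the methyl group meets the methylene end of the alkene, and the open end of the azide meets the carbon with the two groups. Two bonds form, N8-C1 and N3-C5, and they close a ring of C5, N3, N6, N8 and C1.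

What becomes of the bonds already present? C1-C5 drops to a single bond. N8-N6 drops to a single bond. N6-N3 is drawn as a double bond on both sides of the arrow. The formal charges of the azide are gone in the product, and every atom of the two molecules stays in it.

What do the reacting atoms bear in the product? N8 now has three neighbours: the methyl carbon, N6 and C1. C1 remains a methylene, now lying between N8 and C5. C5 has four different neighbours: N3, C1, the carbonyl carbon of the ester and the carbon of the hydroxymethyl group, and it is drawn as a stereocentre. The ester and the hydroxymethyl group are drawn alike on both sides of the arrow.

At the saddle point of this step the reacting atoms form a ring of five atoms. How far along the path does that point lie, and where does it stand among steps of its kind?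

Energies are electronic, at B3LYP-D3(BJ)/def2-SVP in the gas phase, counted from the complex of the two partners; how far a bond has come means the share made of its change in Wiberg bond order between the path's two ends. The step has a barrier of 17.8 kcal/mol and a reaction energy of -18.3 kcal/mol. At the saddle point N8-C1 measures 2.00 Å (bond order 0.42) and N3-C5 measures 2.31 Å (bond order 0.27). 36%: so far, on the mean, the two forming bonds have come at the saddle point; over 434 steps of the class, computed alike, the median is 35%, and the middle eight tenths run from 26% to 39%: this step lies inside that span. Up to a reaction energy of -21.0 kcal/mol, their median, these steps make up the more downhill half, with saddle points at a median of 34%; the other half at 37%: in this class the bonds have come less far at the saddle points of the more downhill steps; this step is of the less downhill half. Beside two other classes computed alike, from the most downhill on, each with its median reaction energy and the median of how far the bonds have come at its saddle points: 65 steps of the kind a loss of carbon dioxide from a dioxazolone to an isocyanate (the Lossen type): -46.0 kcal/mol, 45%; this step's own class, 434 steps: -21.0 kcal/mol, 35%; 632 steps of the kind an electrocyclic ring opening of a cyclobutenone to a vinylketene: -1.5 kcal/mol, 59%. In this step's class the bonds have come within 9 points of the class's median in eight of ten or more of the steps: so much to allow for on a next step of the class; less far the more downhill that next step is.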